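With `C[S:6]Cc1ccco1.CCC[CH2:7][Cl:4]>>CCC[CH2:7][S@@+:6](C)Cc1ccco1.[Cl-:4]` on the board, the forecaster reasoned that S6 should attack C7 from the side opposite Cl4. As drawn, from left to right, this step is a bimolecular alkylation of a sulfide by an alkyl halide to a sulfonium salt. Partner A is `C[S:6]Cc1ccco1`, which bears S6, and partner B is `CCC[CH2:7][Cl:4]`, which bears Cl4 and C7.

Let us read the drawing slowly before we go on. In partner A, S6 carries a methyl group and a methylene group, and that methylene leads to a furan, a ring of five atoms with one oxygen in it. In partner B, C7 is the end carbon of a chain of four carbons, and it bears Cl4. The new bond is S6-C7, and C7-Cl4 is lost. Two neutral molecules stand on the left. On the right we have a sulfonium cation, with S6 joined to three carbons, and a chloride anion.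

We stay with the forecaster for a moment. The forecaster expected the furan ring to withdraw electron density and to lower the nucleophilicity of S6 somewhat. The forecaster reasoned that S6 would still be a soft, polarizable donor well matched to a carbon-chlorine bond. The propyl chain behind C7 should get in the way of the attack only slightly. Chloride was thought to be a fair leaving group and no excellent one. The forecaster inferred one figure for the free-energy barrier from these points, with the cost of bringing two molecules together included. At the saddle point, the forecaster expected C7-Cl4 to be stretched noticeably past its normal length and S6-C7 to be still long. The forecaster reasoned that sulfur-carbon bonds were longer than carbon-chlorine bonds at equilibrium. The forecaster concluded that the transition state should be central.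

Now we go to the calculation, and we take the shape of the path to begin with. The path runs in one stage.

Let us start at the leaving group, where partner B sets out with a C7-Cl4 distance of 1.84 Å at the reactant end of the path. The optimised saddle point then has a C7-Cl4 distance of 2.44 Å at the transition state. The forecast of 2.35 Å for C7-Cl4 is 0.09 Å shorter than the calculated value and counts as a hit.

We move across the board to the sulfur, and the saddle point there has an S6-C7 distance of 2.54 Å. The forecast of 2.45 Å for S6-C7 is 0.09 Å shorter than the calculated value and counts as a hit. The sulfonium cation ends up with an S6-C7 distance of 1.83 Å at the product end of the path.

Distances alone leave us wanting a second measure of the saddle point. Bond orders are Wiberg bond orders in the IAO basis and charges are IAO charges, at B3LYP-D3(BJ)/ma-def2-SVP (with p functions on hydrogen). In those terms we write down S6-C7 with a bond order of 0.36 at the transition state and C7-Cl4 with a bond order of 0.41. S6-C7 has made 37% of its change in bond order, and C7-Cl4 has made 58% of its change in bond order. On average the two forming and breaking bonds stand at 47% of their change in bond order, and the same structure has a synchronicity of 0.79 at the transition state. The blind forecast that the transition state would be central holds: the transition state is central.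

What about the charges on the atoms? The sulfur enters as S6 with a charge of 0.04 e at the reactant end of the path and stands at the saddle point as S6 with a charge of 0.24 e at the transition state. On the chlorine we note Cl4 with a charge of -0.20 e at the reactant end of the path and then Cl4 with a charge of -0.69 e at the transition state. Counting by whole molecules, partner A has given up 0.29 e of charge at the transition state, and partner B has taken up 0.29 e of charge at the transition state.

The frontier orbitals go up on the board next. We put the HOMO of partner A at -6.3 eV at B3LYP-D3(BJ)/ma-def2-SVP (with p functions on hydrogen) beside the LUMO of partner B at 0.1 eV at B3LYP-D3(BJ)/ma-def2-SVP (with p functions on hydrogen). For the opposite pairing we write the HOMO of partner B at -8.2 eV at B3LYP-D3(BJ)/ma-def2-SVP (with p functions on hydrogen) and the LUMO of partner A at -0.5 eV at B3LYP-D3(BJ)/ma-def2-SVP (with p functions on hydrogen). The gap from the HOMO of partner A to the LUMO of partner B at B3LYP-D3(BJ)/ma-def2-SVP (with p functions on hydrogen), 6.4 eV, is smaller than the gap from the HOMO of partner B to the LUMO of partner A at B3LYP-D3(BJ)/ma-def2-SVP (with p functions on hydrogen), 7.7 eV.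

Now we are ready for energies, and we fix the convention once. Energies are given in free energy (harmonic, 1 M) at ωB97M-V/def2-TZVP//B3LYP-D3(BJ)/ma-def2-SVP (with p functions on hydrogen) in a conductor-like polarizable continuum model of acetonitrile, unless something else is named, and a barrier is counted from the separated molecules; the geometries were optimised in that medium too.

What does it cost to bring the two partners into the geometry of the saddle point? The 0.3 kcal/mol of electronic energy to distort partner A, the 25.0 kcal/mol of electronic energy to distort partner B and the electronic interaction energy of -12.8 kcal/mol between them add up to the barrier of 12.5 kcal/mol in electronic energy above the separated molecules at B3LYP-D3(BJ)/ma-def2-SVP (with p functions on hydrogen) in a conductor-like polarizable continuum model of acetonitrile.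

The medium has its own entry on the board. Going from the gas phase to a conductor-like polarizable continuum model of acetonitrile at B3LYP-D3(BJ)/ma-def2-SVP (with p functions on hydrogen), both on the geometries optimised in a conductor-like polarizable continuum model of acetonitrile, in electronic energy, lowers the barrier, counted from the separated molecules, by 9.6 kcal/mol.

We also want the balance between the two sides of the equation. For the ions against the neutral molecules, the calculation places a reaction energy of 6.2 kcal/mol in free energy (harmonic, 1 M) between the separate, relaxed molecules of the two sides at ωB97M-V/def2-TZVP//B3LYP-D3(BJ)/ma-def2-SVP (with p functions on hydrogen) in a conductor-like polarizable continuum model of acetonitrile.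

Last comes the climb itself, and we write it out for each of the methods in turn. Keeping the structures of the saddle point and of the minima on both sides as B3LYP-D3(BJ)/ma-def2-SVP (with p functions on hydrogen) gave them, the barrier in free energy (harmonic, 1 M) above the separated molecules in a conductor-like polarizable continuum model of acetonitrile is 21.7 kcal/mol at B3LYP-D3(BJ)/ma-def2-SVP (with p functions on hydrogen), 31.6 kcal/mol at M06-2X/def2-TZVP, 28.1 kcal/mol at PBE0-D3(BJ)/def2-TZVP, 30.9 kcal/mol at ωB97X-D/def2-TZVP and 30.3 kcal/mol at ωB97M-V/def2-TZVP. The blind forecast of 26.0 kcal/mol for the barrier in free energy (harmonic, 1 M) above the separated molecules at ωB97M-V/def2-TZVP//B3LYP-D3(BJ)/ma-def2-SVP (with p functions on hydrogen) in a conductor-like polarizable continuum model of acetonitrile lies 4.3 kcal/mol under the calculated value.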